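Notes to self on `[CH3:1][CH:4]=[CH2:8].CC(O)[CH:6]=[CH2:5]>>CC(O)[CH2:6][CH2:5][CH2:8][CH:4]=[CH2:1]`. The forecaster thought first of a ring-shaped hydrogen shift between two plain alkenes. The forecaster reasoned that the barrier would come mainly from stretching a strong bond to hydrogen and from bending both alkenes toward each other, with only partial new bonding expected in return. It reasoned that the alkene of the alcohol would carry no group able to make it a better acceptor. The forecaster judged that the hydroxyl group could give at best a weak stabilising contact, so it expected a barrier just under that of the unsubstituted parent case. For the look of the transition state the forecaster argued from two sides. It reasoned that replacing a pi bond by a sigma bond should release a moderate amount of energy, which should keep the transition state from being late. It also reasoned that the hydrogen would have to move a good deal before the new carbon-carbon bond could develop. The forecaster concluded that the two effects would balance, and it expected a central transition state with the breaking bond to hydrogen stretched and the new carbon-carbon bond still long.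

What I can read off the drawings myself. The reactants are `[CH3:1][CH:4]=[CH2:8]` and `CC(O)[CH:6]=[CH2:5]`, and the product is the single molecule `CC(O)[CH2:6][CH2:5][CH2:8][CH:4]=[CH2:1]`. C6-H1 forms and C5-C8 forms, while C1-H1 breaks. C1-C4 rises to a double bond. C4-C8 drops to a single bond, and C6-C5 drops to a single bond. At the transition state the reacting atoms form a ring of six atoms. The carbon bearing the hydroxyl group is bonded to C6 and stands outside that ring.

The RGD1 data set reports no path followed from this saddle point at a DFT level; it assigned the saddle point to this reaction with a trained classifier. The saddle point and the energies are the set's: electronic energies at B3LYP-D3/TZVP in the gas phase, each side as the set optimised it, each molecule on its own. Ours, at B3LYP-D3(BJ)/def2-SVP on the set's geometries, are the bond orders (Wiberg, IAO basis) and the IAO charges.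

Geometry comes before energy. For the new carbon-carbon bond the optimised saddle point has a C5-C8 distance of 2.14 Å at the transition state. The forecast of 2.15 Å for C5-C8 was 0.01 Å too long, which counts as a hit. The hydrogen sits between its two carbons, with a C1-H1 distance of 1.34 Å and a C6-H1 distance of 1.43 Å. On the breaking side of that pair: the forecast of 1.40 Å for C1-H1 was 0.06 Å too long, which counts as a hit.

Next question: how far has each bond come? In bond orders I find C1-H1 with a bond order of 0.50, C6-H1 with a bond order of 0.41 and C5-C8 with a bond order of 0.46. The three bonds that only change their order show up as C1-C4 with a bond order of 1.36, C4-C8 with a bond order of 1.49 and C6-C5 with a bond order of 1.41. As shares of the change: C1-H1 stands at 48% of its change in bond order, C6-H1 stands at 44% of its change in bond order, and C5-C8 stands at 46% of its change in bond order. On average the three forming and breaking bonds stand at 46% of their change in bond order. C1-H1 and C6-H1 are about equally far along at the transition state, and C5-C8 and C6-H1 are about equally far along at the transition state. Where that puts the saddle point between the two sides: the blind forecast that the transition state would be central holds: this is a central transition state.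

Energies to close. The step comes with a -22.4 kcal/mol reaction energy. For the way back the data set has a 55.3 kcal/mol reverse barrier above the product. In the forward direction there is a barrier above the separate reactants that comes to 32.9 kcal/mol. The blind forecast of 33.0 kcal/mol for the barrier was 0.1 kcal/mol too high, which counts as a hit.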